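In `CC(C)(C)O[C:3]1=[C:5](C(F)(F)F)[CH2:2][N:6]=[N:8][CH2:1]1>>CC(C)(C)O[C:3]([C:5](C(F)(F)F)=[CH2:2])=[CH2:1].[N:6]#[N:8]`, the bonds that have to break are C2-N6 and C1-N8. The step drawn here, read from left to right, is a retro-Diels-Alder loss of dinitrogen from a 3,6-dihydropyridazine to a diene.

The reactant `CC(C)(C)O[C:3]1=[C:5](C(F)(F)F)[CH2:2][N:6]=[N:8][CH2:1]1` is a ring of six atoms. Read along the ring, C3 is double-bonded to C5, C5 is singly bonded to C2, and C2 is singly bonded to N6. N6 is double-bonded to N8, N8 is singly bonded to C1, and C1 is singly bonded to C3, which closes the ring. C1 and C2 are methylene carbons, each carrying two hydrogens. C3 carries a tert-butoxy group through its oxygen, and C5 carries a trifluoromethyl group.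

The product side has two separate molecules. One is dinitrogen, `[N:6]#[N:8]`, made of N6 and N8 and bonded to nothing else. The other is the open-chain diene `[CH2:1]=[C:3](OC(C)(C)C)[C:5](=[CH2:2])C(F)(F)F`, whose four-carbon backbone runs C1, C3, C5, C2, with the two methylene carbons at its ends and the two substituted carbons in its middle.

Every bond on the product side joins atoms that are already bonded in the reactant, and what is new there is the type of bond. C2-C5 rises to a double bond. C3-C1 also rises to a double bond. N8-N6 rises to a triple bond. C5-C3 drops to a single bond, and it now links the two alkene units of the diene.

Both levels are run on one set of geometries, from B3LYP-D3(BJ)/def2-SVP; all energies are electronic energies in the gas phase; reaction energies are differences between the separate, relaxed molecules of the two sides. The reaction energy of this step is -30.4 kcal/mol at B3LYP-D3(BJ)/def2-SVP, -36.5 kcal/mol at ωB97M-V/def2-TZVP: the reaction energy shifts by -6.1 kcal/mol. Among the 345 steps counted for this class, shifts run from -6.5 kcal/mol to -3.4 kcal/mol in eight cases of ten, with a median of -5.0 kcal/mol; this step, one of those counted, lies inside that span. Given a further step of the class, take 5.0 kcal/mol off the value at B3LYP-D3(BJ)/def2-SVP, and the result estimates its reaction energy at ωB97M-V/def2-TZVP, usually to within 1.6 kcal/mol (how far the span above reaches from its median); the margin is on the shift between the two levels alone, not on how accurate either level is. For this step the rule yields -30.4 kcal/mol less 5.0 kcal/mol, that is -35.4 kcal/mol, against -36.5 kcal/mol at ωB97M-V/def2-TZVP; 1.1 kcal/mol apart, inside the margin.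

How often such an estimate holds was counted on some computed cases of the class; for further cases it may hold less often.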